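Take a look at the step as drawn, and read off for yourself which groups sit on the reacting atoms: `CC(C)O[C:6](=[O:3])[CH2:7][Si:8](C)(C)C>>CC(C)O[C:6]([O:3][Si:8](C)(C)C)=[CH2:7]`. As drawn, from left to right, this step is a 1,3-shift of a silyl group from carbon to oxygen. What do you see on the left? C6 is the carbonyl carbon of an ester: it carries O3 by a double bond, an isopropoxy group by a single bond, and C7. C7 is a methylene carbon between C6 and Si8, and Si8 bears three methyl groups, a trimethylsilyl group. You are looking at the isopropyl ester of trimethylsilylacetic acid. And on the right? The product is an alkene with C7 as its methylene end, double-bonded to C6. C6 bears two oxygens by single bonds, the isopropoxy oxygen and O3, and O3 carries the trimethylsilyl group through Si8. Which bonds differ between the two sides? Si8-O3 forms and Si8-C7 breaks. C7-C6 rises to a double bond, and C6-O3 drops to a single bond. What does Si8 have around it? On the left it has four carbon neighbours; on the right it has three carbons and one oxygen. Both levels are run on one set of geometries, from B3LYP-D3(BJ)/def2-SVP; each reaction energy is taken between the reactant and the product, each at its lowest located minimum; the energies are electronic, in the gas phase. From B3LYP-D3(BJ)/def2-SVP to ωB97M-V/def2-TZVP this step's reaction energy goes from 5.7 kcal/mol to 4.1 kcal/mol; the shift is -1.6 kcal/mol. Within the class, over 203 counted steps, the median shift is -1.8 kcal/mol, with eight of ten between -2.6 kcal/mol and -0.4 kcal/mol; among those counted, this step lies inside that span. For a further step of this class, the estimate of the reaction energy at ωB97M-V/def2-TZVP is the value at B3LYP-D3(BJ)/def2-SVP less 1.8 kcal/mol, allowing 1.4 kcal/mol, as far as that span reaches from the median; the margin is on the shift between the two levels alone, not on how accurate either level is. For this step the rule yields 5.7 kcal/mol less 1.8 kcal/mol, that is 3.9 kcal/mol; the value computed at ωB97M-V/def2-TZVP is 4.1 kcal/mol, a gap of 0.2 kcal/mol, inside the margin.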